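Notes to self on the ring closure `C[C:9](=[C:2]=N)/[C:5](N)=[CH:8]/O>>[H]/N=[C:2]1\[C:9](C)=[C:5](N)[CH:8]1O`. Start with what sits where in `C[C:9](=[C:2]=N)/[C:5](N)=[CH:8]/O`. C9 carries a methyl group and is double-bonded to C2, and C2 is in turn double-bonded to a terminal nitrogen that bears one hydrogen, so C9, C2 and that nitrogen make a cumulated unit. C9 is also singly bonded to C5. C5 carries an amino group and is double-bonded to C8, and C8 holds a hydroxyl group and one hydrogen. The chain of reacting carbons therefore runs C2, C9, C5, C8, with C2 and C8 as its two ends.

In `[H]/N=[C:2]1\[C:9](C)=[C:5](N)[CH:8]1O` those ends are joined. C8-C2 forms. C5-C8 drops to a single bond, C5-C9 rises to a double bond, and C9-C2 drops to a single bond. The double bond from C2 to nitrogen stays as drawn and now hangs outside the carbon ring. The methyl, amino and hydroxyl groups keep their carbons. At the saddle point the reacting atoms form a ring of four atoms.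

The saddle point and the minima on both sides of it were optimised at B3LYP-D3(BJ)/def2-SVP in the gas phase; each other level is a single point on those geometries. Open questions for later: how high is the climb to this saddle point? How does the number move when the level changes? What does each level give for the reaction energy?

Convention for the energies: what follows is electronic energy at B3LYP-D3(BJ)/def2-SVP in the gas phase wherever nothing else is named, with each barrier counted from the minimum at the reactant end of the path.

Barriers come ahead of the rest. For this closure, on the geometries optimised at B3LYP-D3(BJ)/def2-SVP, the saddle point's and those of the minima on both sides, the barrier in electronic energy above the minimum at the reactant end of the path in the gas phase comes to 21.4 kcal/mol at B3LYP-D3(BJ)/def2-SVP, 21.5 kcal/mol at B3LYP/def2-SVP, 25.0 kcal/mol at M06-2X/def2-TZVP and 23.6 kcal/mol at ωB97M-V/def2-TZVP.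

Now the reaction energies. At the geometry's own level the calculation gives a reaction energy in electronic energy between the minima at the two ends of the path at B3LYP-D3(BJ)/def2-SVP in the gas phase that comes to -10.2 kcal/mol. Next in line, the calculation gives a reaction energy in electronic energy between the minima at the two ends of the path at B3LYP/def2-SVP//B3LYP-D3(BJ)/def2-SVP in the gas phase that comes to -10.5 kcal/mol. Then the calculation gives a reaction energy in electronic energy between the minima at the two ends of the path at M06-2X/def2-TZVP//B3LYP-D3(BJ)/def2-SVP in the gas phase that comes to -10.0 kcal/mol. The fourth entry from the calculation is a reaction energy in electronic energy between the minima at the two ends of the path at ωB97M-V/def2-TZVP//B3LYP-D3(BJ)/def2-SVP in the gas phase that comes to -12.3 kcal/mol.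

Now the shifts of the barrier, same order of levels. By the calculation, in electronic energy in the gas phase, the change from B3LYP-D3(BJ)/def2-SVP to B3LYP/def2-SVP//B3LYP-D3(BJ)/def2-SVP moves the barrier, counted from the minimum at the reactant end of the path, by 0.1 kcal/mol, which counts as about the same. Going on, the calculation finds that in electronic energy in the gas phase, the change from B3LYP-D3(BJ)/def2-SVP to M06-2X/def2-TZVP//B3LYP-D3(BJ)/def2-SVP raises the barrier, counted from the minimum at the reactant end of the path, by 3.5 kcal/mol. For the remaining level the calculation finds that in electronic energy in the gas phase, the change from B3LYP-D3(BJ)/def2-SVP to ωB97M-V/def2-TZVP//B3LYP-D3(BJ)/def2-SVP raises the barrier, counted from the minimum at the reactant end of the path, by 2.1 kcal/mol.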